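Two bonds have to change in `FC(F)(F)[CH2:9][C:8][Cl:1]>>FC(F)(F)/[CH:9]=[CH:8]/[Cl:1]`: H9-C8 forms and H9-C9 breaks. The step drawn here, read from left to right, is a 1,2-shift of hydrogen in a singlet carbene. On the left stands one molecule, a carbene. Its carbene carbon is C8, which carries the chlorine Cl1, holds no hydrogen and is joined to C9 by a single bond. C9 is a methylene carbon: it bears two hydrogens, H9 being one of them, and the trifluoromethyl group. On the right stands one molecule as well, an alkene with a chlorine at one end and a trifluoromethyl group at the other. The former H9 is now on C8, which gives that carbon its one hydrogen, and C9 is left with the other hydrogen of the old methylene. C9-C8 rises to a double bond. The drawing puts the chlorine and the trifluoromethyl group trans to each other across this new double bond, with the hydrogens on C8 and C9 trans as well. The class is one in which one molecule becomes another; the level is B3LYP-D3(BJ)/def2-SVP in the gas phase, for geometries and harmonic frequencies too; both reaction energies are differences between the reactant and the product, each at its lowest located minimum, product side less reactant side. This step's reaction energy is -60.9 kcal/mol in electronic energy and -59.5 kcal/mol with zero-point energy: a correction of +1.4 kcal/mol. Zero-point energy is what vibrations hold even at absolute zero; no molecule is gained or lost here, so the correction reflects stiffer or softer vibrations, not more or fewer of them. Over all 14,077 computed steps in which one molecule becomes another, whatever their class, none larger than 26 non-hydrogen atoms, the median of the corrections is 0.0 kcal/mol and four in five fall between -0.9 kcal/mol and +1.8 kcal/mol; for a step whose class is not counted, that gives: the electronic reaction energy as it stands, margin 1.8 kcal/mol. +1.6 kcal/mol is the median correction of 117 counted steps of this one class; four in five of them lie from +0.8 kcal/mol to +2.0 kcal/mol; this step lies inside that range. The finer rule puts the reaction energy with zero-point energy of a further step of the class at its electronic reaction energy plus 1.6 kcal/mol, margin 0.8 kcal/mol, as far as that range reaches from the median; the margins told here describe the correction's spread, not the reaction energy's accuracy. On this step the coarser rule adds nothing: -60.9 kcal/mol against -59.5 kcal/mol computed, 1.4 kcal/mol apart, inside the coarser rule's margin of 1.8 kcal/mol. The class's rule yields -60.9 kcal/mol plus 1.6 kcal/mol, that is -59.3 kcal/mol, and leaves 0.2 kcal/mol to the computed -59.5 kcal/mol: inside the class's margin of 0.8 kcal/mol; on this step the class's rule is the closer of the two.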